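On the board we write the first reaction, `[H]/N=C1\C[O:10]\[C:7]1=N\[H].[CH2:11]=[CH2:8]>>[H]/N=C1\C[O:10][CH2:8][CH2:11]\[C:7]1=N\[H]`, and next to it the second reaction, `C[C:12]1([C:13](N)=[CH2:1])O[CH:3]1O.[H][H]>>C/[C:12](O[CH2:3]O)=[C:13](/N)[CH3:1]`.

When ethene enters a four-membered ring in the one case and dihydrogen adds across an opening three-membered ring in the other, which of the two barriers stands higher in electronic energy, and how far apart do they stand once we arrive at free energy?

Let us walk round the first drawing atom by atom. The ring molecule has four ring atoms: C7, O10, a methylene carbon and one further carbon. C7 and that further carbon are bonded to each other, and each carries an imine group outside the ring, with a hydrogen on the nitrogen. O10 is the one oxygen of the ring, and it stands between C7 and the methylene carbon. Beside this ring we have ethene, with C8 and C11 as its two carbons, each of them a methylene end.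

Now we ask what has to change. The C7-O10 bond breaks. A new C11-C7 bond forms at the imine carbon, and a new C8-O10 bond forms at the oxygen. The C8-C11 bond drops to a single bond. These four bonds run round the atoms C7, O10, C8 and C11, and at the transition state the reacting atoms form a ring of four atoms. In the product the two carbons of ethene stand inside the ring, between C7 and O10. We count six ring atoms now: C7, C11, C8, O10, the methylene carbon and the other imine carbon. Both imine groups are still there, each on its own ring carbon. What is new at the end is a six-membered ring holding a chain of two methylene groups that came from ethene.

The second drawing holds a three-membered ring of C12, C3 and an oxygen atom. C3 carries a hydroxyl group and one hydrogen. C12 carries a methyl group and, outside the ring, C13. C13 bears an amino group and a double bond to the methylene carbon C1. Beside this molecule we have dihydrogen, its two atoms named Ha and Hb.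

Here the changes run along a chain. The Ha-Hb bond breaks, and its two atoms go to two different carbons: a new C3-Ha bond forms at one end and a new C1-Hb bond forms at the other. The C3-C12 bond breaks, which opens the three-membered ring. C1-C13 drops to a single bond, and C12-C13 rises to a double bond. At the transition state the reacting atoms Ha, Hb, C1, C13, C12 and C3 form a ring of six atoms. The product has no ring at all. The oxygen that stood in the ring now links C12 to C3. C3 now carries two hydrogens and its hydroxyl group, and C1 has become a methyl group on C13. The carbon-carbon double bond now stands between the carbon bearing the oxygen and the carbon bearing the amino group.

Side by side, the drawings share a few features and part on many others. Each starts with a small ring that contains one oxygen, and each loses a ring bond: in the one drawing a bond from carbon to the ring oxygen, in the other a bond between two ring carbons. One ring grows; the other disappears. Nitrogen stands in imine groups in the one drawing and in an amino group in the other. In the first drawing every hydrogen stays on its atom. In the second drawing Ha and Hb stand at three of the changing bonds. With both lists of changing bonds on the board, we can say that one or more of the bonds that form or break in the second reaction end at a hydrogen atom, in the first reaction none does; both start from two molecules and end as one; the two are paired because their electronic barriers lie within 5.0 kcal/mol, their heavy atoms within three, they share no molecule and are not of one class.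

The level is ωB97M-V/def2-TZVP on geometries from B3LYP-D3(BJ)/def2-SVP in the gas phase throughout; each barrier is counted from the separated molecules.

Zero-point and thermal terms come from a frequency calculation at B3LYP-D3(BJ)/def2-SVP, at 298.15 K.

The first reaction's barrier in kcal/mol: electronic energy 61.8; with zero-point energy 61.8; enthalpy 61.1; free energy (harmonic, 1 atm) 72.6; free energy (low modes after Grimme, 1 M) 70.9.

The barrier of the second reaction, kind by kind, in kcal/mol: 64.8 (electronic energy), 66.6 (with zero-point energy), 64.8 (enthalpy), 73.7 (free energy, harmonic, 1 atm), 71.7 (free energy, low modes after Grimme, 1 M).

At 298.15 K a move of the standard state from 1 atm to 1 M takes 1.9 kcal/mol (RT ln 24.46) off both free-energy barriers: two molecules become one saddle point in each reaction.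

What is left of the last step once the standard state is set aside, +0.2 in the first reaction and -0.1 kcal/mol in the second, is the low modes' treatment after Grimme.

In electronic energy the second reaction's barrier is the higher by 3.0 kcal/mol; in free energy (low modes after Grimme, 1 M) the two lie within 1.0 kcal/mol of each other: the gap has closed to within that mark.

Zero-point energy gives -1.8, the step to enthalpy +1.1, the step to free energy +2.6 and the last step +0.3 kcal/mol to the first reaction's barrier less the second's: in sum +2.2 kcal/mol, from -3.0 kcal/mol in electronic energy to -0.8 kcal/mol in free energy (low modes after Grimme, 1 M); a plus raises the first reaction's barrier against the second's.

Of the four steps the step to free energy moves the gap most; that step leads in 42 of every 100 pairs of this kind (a hydrogen at the changing bonds in one reaction alone; both from two molecules to one) chosen as this one is, computed alike, in which one step leads at all; the step to free energy and zero-point energy pull against each other.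

Going from enthalpy to free energy (harmonic, 1 atm) moves the first reaction's barrier by +11.5 and the second reaction's by +8.9 kcal/mol: the first reaction's step is the higher by 2.6 kcal/mol.

The first reaction: translation +10.4, rotation +4.2, vibrations -3.1 kcal/mol: together the step of +11.5 kcal/mol from enthalpy to free energy (harmonic, 1 atm).

The second reaction: translation +8.4, rotation +0.9, vibrations -0.4 kcal/mol: together the step of +8.9 kcal/mol from enthalpy to free energy (harmonic, 1 atm).

The gap between the two steps comes from the motion of whole molecules (translation and rotation), 5.3 kcal/mol; 2.7 kcal/mol of it is taken back by the vibrations; the larger of the two differences comes from the motion of whole molecules in 82 of 100 pairs of this kind in which this step leads.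

In 67 of 100 pairs of this kind the zero-point step is the lower where a hydrogen is among the atoms whose bonds form or break; in this pair it is the other way round; here every pair of the kind is counted, whichever step leads, and only the two zero-point steps are compared.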